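Which bonds have to be made and broken in `C[C:9]([O:7][CH2:8][C:2](c1ccoc1)=[CH2:5])=[S:6]>>C[C:9](=[O:7])[S:6][CH2:5][C:2](c1ccoc1)=[CH2:8]`? S6-C5 is the bond to make, and O7-C8 is the bond to break.

The step drawn here, read from left to right, is a [3,3] rearrangement of an O-allylic thiono compound to the S-allylic thiolo compound, drawn as one step.

What is the molecule on the left? It is `[CH2:5]=[C:2]([CH2:8][O:7][C:9](C)=[S:6])c1ccoc1`. Here C9 is doubly bonded to S6 and singly bonded to O7, O7 is joined to the methylene carbon C8, C8 is joined to C2, and C2 is doubly bonded to the methylene end C5.

What is the molecule on the right? It is `[CH2:8]=[C:2]([CH2:5][S:6][C:9](C)=[O:7])c1ccoc1`, with sulfur as the link between C9 and the chain. C9-O7 rises to a double bond and S6-C9 drops to a single bond. C8-C2 rises to a double bond, which leaves C8 as the methylene end. C2-C5 drops to a single bond, which leaves C5 as a methylene carbon bound to S6.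

What sits at the reacting atoms? C9 bears a methyl group. C2 bears a furan ring, bonded through a ring carbon that has no bond to the ring oxygen. C5 and C8 each bear two hydrogens.

By reaction energy is meant the difference between the reactant and the product, each at its lowest located minimum; the two levels differ in how the energy is computed, not in the structures: the geometries are those of B3LYP-D3(BJ)/def2-SVP; electronic energies in the gas phase are used throughout.

The reaction energy of this step is -13.1 kcal/mol at B3LYP-D3(BJ)/def2-SVP, -15.4 kcal/mol at B3LYP-D3(BJ)/def2-TZVP; the shift is -2.3 kcal/mol.

Among the 367 steps counted for this class, shifts run from -2.7 kcal/mol to -1.8 kcal/mol in eight cases of ten, with a median of -2.3 kcal/mol; this step is among those counted and lies inside that span.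

On a further step of the class, take 2.3 kcal/mol off its reaction energy at B3LYP-D3(BJ)/def2-SVP to estimate the one at B3LYP-D3(BJ)/def2-TZVP, with a margin of 0.5 kcal/mol (how far that span reaches from its median); what the margin covers is the shift's spread among the counted steps, not the error of either level.

Worked on this step, -13.1 kcal/mol less 2.3 kcal/mol makes -15.4 kcal/mol: the value at B3LYP-D3(BJ)/def2-TZVP, to the tenth; without the median shift the two values lie 2.3 kcal/mol apart.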